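Both paths start from the same two molecules, `COC(=O)[CH:6]=[N+:5]=[N-:1]` and `C[C:8](C)=[CH2:3]`, and both end in a ring of five atoms made up of C6, N5, N1, C3 and C8. In the diazo compound, the chain runs from C6, which bears the ester group and one hydrogen, through the central nitrogen N5 to the terminal nitrogen N1. In the alkene, the double bond joins C3, a methylene end, to C8, which bears two methyl groups. Two new bonds form on either path, one at C6 and one at N1. C6-N5 drops to a single bond, and C3-C8 drops to a single bond. The drawn ring has a double bond between N5 and N1.

The fork lies in which alkene carbon meets which end of the diazo chain. On the substituted carbon at nitrogen path, C6-C3 and N1-C8 form, and the ring `COC(=O)[C@@H]1CC(C)(C)N=N1` results, with the carbon bearing the two methyl groups joined to nitrogen: `COC(=O)[CH:6]=[N+:5]=[N-:1].C[C:8](C)=[CH2:3]>>COC(=O)[C@H:6]1[N:5]=[N:1][C:8](C)(C)[CH2:3]1`. On the substituted carbon at carbon path, C6-C8 and N1-C3 form, and the ring `COC(=O)[C@@H:6]1[N:5]=[N:1][CH2:3][C:8]1(C)C` results, with that same carbon joined to C6: `COC(=O)[CH:6]=[N+:5]=[N-:1].C[C:8](C)=[CH2:3]>>COC(=O)[C@@H:6]1[N:5]=[N:1][CH2:3][C:8]1(C)C`. How far has each new bond come at its transition state? How high is each barrier? What distinguishes the two transition states, and how do the two ring products compare in energy?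

In both transition states the reacting atoms form a ring of five atoms, and both have the ester carbonyl group s-trans to the reacting C6-N5 double bond. Charges are IAO charges and bond orders are Wiberg bond orders in the IAO basis, at B3LYP-D3(BJ)/def2-SVP. Take the new bonds one path at a time. C6-C3 has made 36% of its change in bond order at the transition state of the substituted carbon at nitrogen path, and N1-C8 has made 33% of its change in bond order. For the rival pair of bonds, C6-C8 has made 36% of its change in bond order at the transition state of the substituted carbon at carbon path, and N1-C3 has made 39% of its change in bond order.

The height of each transition state comes next. One convention covers the energies from here on: unless something else is named, an energy here is an electronic energy at ωB97M-V/def2-TZVP on geometries from B3LYP-D3(BJ)/def2-SVP in the gas phase, and a barrier is counted from the separated molecules. In the calculation, going from the substituted carbon at nitrogen path to the substituted carbon at carbon path raises the barrier in electronic energy above the separated molecules at ωB97M-V/def2-TZVP//B3LYP-D3(BJ)/def2-SVP in the gas phase by 1.6 kcal/mol, from 20.5 kcal/mol to 22.1 kcal/mol. On these barriers, the substituted carbon at nitrogen path is favoured over the substituted carbon at carbon path, of the paths computed.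

Where along the reaction do the two saddle points stand? The transition state is early in both paths. Does either path build one of its new bonds ahead of the other? C6-C3 and N1-C8 are about equally far along at the transition state of the substituted carbon at nitrogen path, and N1-C3 and C6-C8 are about equally far along at the transition state of the substituted carbon at carbon path.

The diazo carbon takes part in both paths, and its charge can be set side by side: the charge on C6 at the transition state of the substituted carbon at nitrogen path, -0.17 e, and that at the transition state of the substituted carbon at carbon path, -0.19 e, are about the same. For the other reacting atoms of the substituted carbon at nitrogen path, the calculation has N1 with a charge of -0.08 e at the transition state of the substituted carbon at nitrogen path, C3 with a charge of -0.29 e and C8 with a charge of 0.03 e. The rival transition state carries N1 with a charge of -0.06 e at the transition state of the substituted carbon at carbon path, C3 with a charge of -0.30 e and C8 with a charge of 0.04 e.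

For the two ring products, the reaction energy in electronic energy between the separate, relaxed molecules of the two sides at ωB97M-V/def2-TZVP//B3LYP-D3(BJ)/def2-SVP in the gas phase on the substituted carbon at nitrogen path, -34.3 kcal/mol, is lower than that on the substituted carbon at carbon path, -30.4 kcal/mol. As a last comparison, the barrier in electronic energy above the separated molecules at B3LYP-D3(BJ)/def2-SVP in the gas phase on the substituted carbon at carbon path, 17.1 kcal/mol, is higher than that on the substituted carbon at nitrogen path, 16.0 kcal/mol.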